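What is the barrier of the step `C[C:5]1=[CH:4][CH:1]=[C:6](Cl)[CH2:10][S:3](=O)(=O)[CH2:9]1>>C[C:5](/[CH:4]=[CH:1]\[C:6](Cl)=[CH2:10])=[CH2:9].O=[S:3]=O`, and what carries over from it to a next step of its class? In `C[C:5]1=[CH:4][CH:1]=[C:6](Cl)[CH2:10][S:3](=O)(=O)[CH2:9]1` the sulfonyl group, S3 with its two oxygens, stands between two methylene carbons, C9 and C10. Next to C9 lies C5, which bears a methyl group; next to C10 lies C6, which bears a chlorine. C4 and C1, between C5 and C6, each carry one hydrogen, and the ring has seven members, with double bonds drawn at C4-C5 and C6-C1. The step drawn here, read from left to right, is a cheletropic loss of sulfur dioxide from a 2,7-dihydrothiepine 1,1-dioxide to a hexa-1,3,5-triene whose middle double bond is cis along the chain. The reaction breaks two bonds, C10-S3 and C9-S3, and S3 leaves with its two oxygens as `O=S=O`. C5-C9, C1-C4 and C10-C6 each rise to a double bond, and C4-C5 and C6-C1 each drop to a single bond, which gives the open chain `[CH2:9]=[C:5](C)/[CH:4]=[CH:1]\[C:6](=[CH2:10])Cl`. Each of C9 and C10 now bears two hydrogens and no sulfur, as a methylene end of that chain. Gas phase, electronic energies, barriers from the reactant at its lowest located minimum; the geometries come from B3LYP-D3(BJ)/def2-SVP. This step's barrier reads 20.1 kcal/mol at B3LYP-D3(BJ)/def2-SVP and 25.4 kcal/mol at B3LYP-D3(BJ)/def2-TZVP, a move by +5.3 kcal/mol. Computed alike, 137 steps of its class show a median move of +4.9 kcal/mol; the middle eight tenths reach from +4.3 kcal/mol to +5.3 kcal/mol: this step lies at the upper edge of that span. What carries over to a next step computed alike is the barrier at B3LYP-D3(BJ)/def2-SVP plus the class's median, with an allowance of 0.6 kcal/mol, as an estimate of the barrier at B3LYP-D3(BJ)/def2-TZVP: in the class itself that held for eight of ten or more of the steps. This step itself: 20.1 kcal/mol at B3LYP-D3(BJ)/def2-SVP against 25.4 kcal/mol at B3LYP-D3(BJ)/def2-TZVP, 5.3 kcal/mol apart; with the median added 25.0 kcal/mol, 0.4 kcal/mol apart: within the allowance. This step is one of the 137 steps counted. With the geometries unchanged, a better level, ωB97M-V/def2-TZVP, gives this step a barrier of 37.1 kcal/mol.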